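Which bonds have to be made and broken, and between which labelled atoms, in `COC(OC)[C@H:5](C)[C:3](=O)[N:2]=[N+:7]=[N-:9]>>COC(OC)[C@H:5](C)[N:2]=[C:3]=O.[N:7]#[N:9]`?

The step drawn here, read from left to right, is a Curtius rearrangement.

What is the reactant? It is an acyl azide with an open chain, and no ring is drawn anywhere in it. The carbonyl carbon C3 carries its oxygen, the carbon C5 and the nitrogen N2. The azide is a chain of three nitrogens, N2, N7 and N9, drawn with a double bond N2-N7 and a double bond N7-N9. N7 bears a formal positive charge and N9 a formal negative charge.

What sits at C5? This carbon bears one hydrogen, one methyl group, C3 and a dimethoxymethyl group, whose own carbon carries two methoxy groups and a hydrogen. These are four different substituents, so C5 is a stereocentre. N2 and C5 are not bonded in the reactant: C3 stands between them.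

Which bonds are lost? Two bonds break. C5-C3 is a single bond between two carbons, and N2-N7 is the double bond that ties the outer two nitrogens to N2.

What is new in the products? C5-N2 forms, C3-N2 rises to a double bond, and N7-N9 rises to a triple bond. The reactant thus gives two molecules, the isocyanate `COC(OC)[C@H:5](C)[N:2]=[C:3]=O` and dinitrogen `N#N`, neither with a formal charge. In the isocyanate, C3 bears N2 and its oxygen and nothing further, and N2 stands at C5 in the position that C3 holds in the reactant, with the stereocentre drawn in the same sense.

In this class one molecule passes through the saddle point; level, geometries and harmonic frequencies: B3LYP-D3(BJ)/def2-SVP; an ideal gas, 298.15 K, 1 atm; barriers count from the reactant at its lowest located minimum. Added here are the changes in zero-point energy and thermal enthalpy and the entropy term, which is minus the temperature times the change in entropy. A correction of -3.3 kcal/mol leads from 34.7 kcal/mol in electronic energy to 31.4 kcal/mol in free energy. The entropy term alone comes to -0.8 kcal/mol: a single molecule keeps its translation and nearly all its rotation on the way to the saddle point. 220 reactions of the class are counted: their median correction is -3.6 kcal/mol, and four of five run from -4.9 kcal/mol to -3.1 kcal/mol; here it lies inside that range. What to try on a further reaction of the class: take off 3.6 kcal/mol, allow a margin of 1.3 kcal/mol; at least four cases in five stayed inside that. For this reaction the median correction gives 31.1 kcal/mol, the computed barrier 31.4 kcal/mol: a gap of 0.3 kcal/mol, inside the margin.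

How often such an estimate holds was counted on some computed cases of the class; for further cases it may hold less often.

With the geometries unchanged, a better level, ωB97M-V/def2-TZVP, gives this step an electronic barrier of 26.8 kcal/mol.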